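`O=[c:7]1[o:6][c:8](-c2ccccc2)[n:5][n:9]1-c1ccc(Cl)cc1`

The one position that varies in this series is the group on N9, and twelve groups are tried there: 4-chlorophenyl, 4-nitrophenyl, 4-pyridyl, 3-nitrophenyl, acetoxymethyl, 3-furyl, 4-bromophenyl, (methoxycarbonyl)methyl, 4-fluorophenyl, isobutyl, 3,5-difluorophenyl and 2-furyl. Every reactant is a five-membered ring with a phenyl group on one ring carbon and an exocyclic oxygen on the other. Going round the ring, the atoms are N9, N5, C8, O6 and C7; the phenyl group stands on C8 and the exocyclic oxygen on C7. One member shows the whole step: `O=[c:7]1[o:6][c:8](-c2ccccc2)[n:5][n:9]1-c1ccc(Cl)cc1>>O=[C:7]=[O:6].Clc1ccc([N-:9][N+:5]#[C:8]c2ccccc2)cc1`. Two bonds break, C8-O6 and N9-C7. Carbon dioxide leaves with C7 and O6, and what remains is an open chain in which N9 bears a formal negative charge, N5 a formal positive charge, and a triple bond joins N5 to C8.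

The varied group sits directly on N9, an end of the breaking bond N9-C7, and N5 stands between N9 and the other breaking bond, C8-O6. As drawn, the groups fall into three sets. Six are substituted phenyl rings, carrying chlorine, bromine, fluorine or a nitro group. Three are rings with a heteroatom: 4-pyridyl, with its ring nitrogen opposite the point of attachment, and the two furyl groups, where the ring oxygen stands next to the attached carbon in 2-furyl, `O=[c:7]1[o:6][c:8](-c2ccccc2)[n:5][n:9]1-c1ccco1`, and is separated from it by one carbon in 3-furyl, `O=[c:7]1[o:6][c:8](-c2ccccc2)[n:5][n:9]1-c1ccoc1`. The other three, acetoxymethyl, (methoxycarbonyl)methyl and isobutyl, reach N9 through a methylene carbon, as in `CC(=O)OCn1nc(-c2ccccc2)oc1=O`.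

Two questions stand open: how high is the climb for each group, and what changes from member to member along with it? What follows is electronic energy at ωB97M-V/def2-TZVP on geometries from B3LYP-D3(BJ)/def2-SVP in the gas phase wherever nothing else is named, with each barrier counted from the minimum at the reactant end of the path. In the calculation, the lowest barrier in electronic energy above the minimum at the reactant end of the path at ωB97M-V/def2-TZVP//B3LYP-D3(BJ)/def2-SVP in the gas phase in the series is 56.7 kcal/mol, for the acetoxymethyl member. Among the substituted phenyl groups, the barrier in electronic energy above the minimum at the reactant end of the path at ωB97M-V/def2-TZVP//B3LYP-D3(BJ)/def2-SVP in the gas phase for the 4-nitrophenyl member, 58.8 kcal/mol, is lower than that for the 4-chlorophenyl member, 60.1 kcal/mol. Between a furyl group and a phenyl ring, the barrier in electronic energy above the minimum at the reactant end of the path at ωB97M-V/def2-TZVP//B3LYP-D3(BJ)/def2-SVP in the gas phase for the 2-furyl member, 57.8 kcal/mol, is lower than that for the 3,5-difluorophenyl member, 59.6 kcal/mol. Across the sets, a group joined through a methylene carbon meets a phenyl ring: the barrier in electronic energy above the minimum at the reactant end of the path at ωB97M-V/def2-TZVP//B3LYP-D3(BJ)/def2-SVP in the gas phase for the (methoxycarbonyl)methyl member, 57.9 kcal/mol, is lower than that for the 4-fluorophenyl member, 60.4 kcal/mol. A furyl group and a phenyl ring make the next pair: the barrier in electronic energy above the minimum at the reactant end of the path at ωB97M-V/def2-TZVP//B3LYP-D3(BJ)/def2-SVP in the gas phase for the 3-furyl member, 60.3 kcal/mol, and that for the 4-bromophenyl member, 60.0 kcal/mol, are about the same. The 4-pyridyl group stands beside a nitro-bearing ring: the barrier in electronic energy above the minimum at the reactant end of the path at ωB97M-V/def2-TZVP//B3LYP-D3(BJ)/def2-SVP in the gas phase for the 4-pyridyl member, 59.2 kcal/mol, and that for the 3-nitrophenyl member, 58.8 kcal/mol, are about the same. The remaining group joined through a methylene carbon gives a barrier for the isobutyl member of 60.1 kcal/mol in electronic energy above the minimum at the reactant end of the path at ωB97M-V/def2-TZVP//B3LYP-D3(BJ)/def2-SVP in the gas phase. The computed spread is a range of 3.7 kcal/mol between the lowest and the highest value of the barrier in electronic energy above the minimum at the reactant end of the path at ωB97M-V/def2-TZVP//B3LYP-D3(BJ)/def2-SVP in the gas phase in the series.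

Now the structure at the top of the climb. By bond order is meant the Wiberg bond order in the IAO basis, by charge the IAO charge, at B3LYP-D3(BJ)/def2-SVP. Where along the path does that structure stand? The transition state is late in all twelve members. Which of the two breaking bonds has come further? At the transition state of the acetoxymethyl member, C8-O6 is further along than N9-C7, and at the transition state of the 4-nitrophenyl member, C8-O6 is further along than N9-C7. How far have those two bonds come in these same two members? On average the two breaking bonds stand at 67% of their change in bond order at the transition state of the acetoxymethyl member, and on average the two breaking bonds stand at 70% of their change in bond order at the transition state of the 4-nitrophenyl member.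

What length does N9-C7 take at the transition state, the bond that has the varied group on one end? In rising order of the length of N9-C7 at the transition state: the acetoxymethyl member, 1.65 Å, and the isobutyl member, 1.66 Å, and the (methoxycarbonyl)methyl member, 1.67 Å, about the same; the 3-furyl member, 1.71 Å, and the 2-furyl member, 1.73 Å, about the same; the 3-nitrophenyl member, 1.77 Å, and the 4-bromophenyl member, 1.77 Å, and the 4-chlorophenyl member, 1.77 Å, and the 4-fluorophenyl member, 1.77 Å, and the 3,5-difluorophenyl member, 1.78 Å, and the 4-pyridyl member, 1.78 Å, and the 4-nitrophenyl member, 1.80 Å, about the same. Does that distance go along with the barrier across the members?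

Among the twelve members, in twenty of the twenty-six pairs that differ in both, the lower barrier in electronic energy above the minimum at the reactant end of the path at ωB97M-V/def2-TZVP//B3LYP-D3(BJ)/def2-SVP in the gas phase goes with the shorter N9-C7 distance at the transition state, in the other six with the longer; in eleven further pairs the barrier differs though that distance does not.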